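`C=[CH2:4].[H]/N=[C:8](/C)[N:6](C)N`

Made and broken here are bonds among the named atoms C4, H4, N6 and C8 of `C=[CH2:4].[H]/N=[C:8](/C)[N:6](C)N>>C[NH:6]N.[H]/N=[C:8](/C)[CH:4]=C`. The bonds that change in this step: a carbon-carbon bond forms, a hydrogen-nitrogen bond forms, a carbon-hydrogen bond breaks and a carbon-nitrogen bond breaks; the members of its class, steps that start from two molecules, drawn from a public data set and recomputed here, share this pattern. In the steps of one class the same bonds change and the same ones share an atom; the members have at most 10 non-hydrogen atoms. One molecule is ethene: C4 is a carbon of its double bond, and H4 is one of the two hydrogens on C4. The other molecule is an open chain built on C8. That carbon bears a methyl group, a double bond to a nitrogen carrying one hydrogen, and a single bond to N6. N6 bears a methyl group and an amino group, and it has no hydrogen of its own. C4-H4 breaks and N6-H4 forms, which moves H4 from carbon to nitrogen. N6-C8 breaks and C8-C4 forms, which moves C8 from nitrogen to carbon. At the saddle point the reacting atoms make a ring of four atoms. Two molecules come out. In methylhydrazine, N6 now bears the former H4 where C8 stood. In the other product, C8 now bears C4 where N6 stood, and C4, with one hydrogen left, is a carbon of a vinyl group, which puts the carbon-carbon double bond next to the carbon-nitrogen double bond. Electronic energies in the gas phase, barriers from the separated molecules; both levels on geometries from B3LYP-D3(BJ)/def2-SVP. 78.3 kcal/mol at M06-2X/def2-TZVP, 78.6 kcal/mol at ωB97M-V/def2-TZVP: this step's barrier moves by +0.3 kcal/mol between the two. The class's own record, 130 steps computed alike: a median move of 0.0 kcal/mol, eight of ten from -0.9 kcal/mol to +0.5 kcal/mol: this step lies inside that span. A small median move, 0.0 kcal/mol: the allowance is what to mind; the barrier at ωB97M-V/def2-TZVP of a next step computed alike is estimated by its barrier at M06-2X/def2-TZVP with the class's median added, give or take 0.9 kcal/mol: eight of ten or more of the counted steps lay inside. With nothing added this step's barrier at M06-2X/def2-TZVP lies 0.3 kcal/mol from the one at ωB97M-V/def2-TZVP; the class's median brings it to 78.3 kcal/mol, which is 0.3 kcal/mol off: within the allowance. The 130 steps counted include this step.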